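Question: how high is the barrier for the ring opening `CC(=O)[C:3]1=[N:4][NH:8]1>>CC(=O)[C-:3]=[N+:4]=[NH:8]`, and how does the number come out at each of the levels applied to it?

Answer. The reactant `CC(=O)[C:3]1=[N:4][NH:8]1` is a three-membered ring made of C3, N4 and N8. C3 carries an acetyl group and is drawn with a double bond to N4. N8 carries a hydrogen and is drawn with single bonds to both ring partners. The acetyl group stands on C3 in the product as well, with its own bonds as they were. In the product `CC(=O)[C-:3]=[N+:4]=[NH:8]` the ring is gone. The three atoms stand in an open chain, with a formal negative charge on C3, a formal positive charge on N4, and N8 at the chain end, still bearing its hydrogen. One bond of the ring is given up: N8-C3 breaks. In the same step N8-N4 rises to a double bond, as the drawn structures show. No atom leaves and none is added, so reactant and product are isomers.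

Two things are open. How high is the saddle point above the ring? How does that height read when other levels are applied to the same optimised structures? For the convention, barriers are counted from the minimum at the reactant end of the path; unless something else is named they are given in electronic energy, in the gas phase, at B3LYP-D3(BJ)/def2-SVP.

For the opening of the ring the optimised structures yield a barrier in electronic energy above the minimum at the reactant end of the path at B3LYP-D3(BJ)/def2-SVP in the gas phase that comes to 39.0 kcal/mol. What does the dispersion term contribute to this number? Here at B3LYP-D3(BJ)/def2-SVP, in electronic energy, the D3(BJ) dispersion term moves the barrier, counted from the minimum at the reactant end of the path, by 0.1 kcal/mol, which counts as about the same. With that term left out, the calculation has a barrier in electronic energy above the minimum at the reactant end of the path at B3LYP/def2-SVP//B3LYP-D3(BJ)/def2-SVP in the gas phase that comes to 38.8 kcal/mol. Next in the row of levels stands a barrier in electronic energy above the minimum at the reactant end of the path at M06-2X/def2-TZVP//B3LYP-D3(BJ)/def2-SVP in the gas phase that comes to 44.3 kcal/mol. The remaining level supplies a barrier in electronic energy above the minimum at the reactant end of the path at ωB97M-V/def2-TZVP//B3LYP-D3(BJ)/def2-SVP in the gas phase that comes to 41.4 kcal/mol.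

Where does the open chain lie against the ring? At the geometry's own level the computed answer is a reaction energy in electronic energy between the minima at the two ends of the path at B3LYP-D3(BJ)/def2-SVP in the gas phase that comes to -18.1 kcal/mol. The same functional with its dispersion term removed yields a reaction energy in electronic energy between the minima at the two ends of the path at B3LYP/def2-SVP//B3LYP-D3(BJ)/def2-SVP in the gas phase that comes to -18.5 kcal/mol. Then comes a reaction energy in electronic energy between the minima at the two ends of the path at M06-2X/def2-TZVP//B3LYP-D3(BJ)/def2-SVP in the gas phase that comes to -9.8 kcal/mol. The row closes with a reaction energy in electronic energy between the minima at the two ends of the path at ωB97M-V/def2-TZVP//B3LYP-D3(BJ)/def2-SVP in the gas phase that comes to -6.9 kcal/mol.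

Now the shifts of the barrier against the geometry's own level, in the same order. As for the former of the two, going from B3LYP-D3(BJ)/def2-SVP to M06-2X/def2-TZVP//B3LYP-D3(BJ)/def2-SVP, in electronic energy in the gas phase, raises the barrier, counted from the minimum at the reactant end of the path, by 5.3 kcal/mol. As for the latter, going from B3LYP-D3(BJ)/def2-SVP to ωB97M-V/def2-TZVP//B3LYP-D3(BJ)/def2-SVP, in electronic energy in the gas phase, raises the barrier, counted from the minimum at the reactant end of the path, by 2.4 kcal/mol.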